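A: The forecaster could see the structures, the list of bonds that change, the level and the medium, and it could see no number of the calculation, neither an energy nor a distance. The step it was shown is `CC(C)O[C:2]1=[CH:3][CH2:6][N:7]=[N:8][C@H:9]1C>>CC(C)O/[C:2]([CH:3]=[CH2:6])=[CH:9]\C.[N:7]#[N:8]`.

B: What can anyone read off that drawing?

A: The step drawn here, read from left to right, is a retro-Diels-Alder loss of dinitrogen from a 3,6-dihydropyridazine to a diene. The ring of the reactant has six atoms. C2 carries an isopropoxy group, C9 carries a methyl group, and C6 is a methylene. C6-N7 and C9-N8 break, and the two nitrogens leave as dinitrogen. C6-C3 and C2-C9 each rise to a double bond, C3-C2 drops to a single bond, and N8-N7 rises to a triple bond.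

B: Where did the forecaster start on the energy?

A: The forecaster reasoned that the loss of dinitrogen would release a great deal of energy. It reasoned that both carbon-nitrogen bonds would still have to stretch, and that this stretching would cost energy on the way up.

B: Would it treat the two bonds alike?

A: The forecaster reasoned that C9-N8 would be the longer of the two at the transition state. The forecaster thought that the methyl group on C9 would stabilise charge or radical character there. The oxygen on C2 should also donate lone-pair density into the new C2-C9 double bond as C9-N8 stretched. The forecaster judged that the bare methylene C6 would get no such help, and that C6-N7 would stay shorter.

B: And the place of the transition state along the path?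

A: The forecaster concluded that the transition state should be early, since the release of energy would be large. Both bonds should then be stretched, and neither should be fully dissociated.

B: How high does the climb come out?

A: Unless something else is named, an energy here is an electronic energy at M06-2X/def2-TZVP on geometries from B3LYP-D3(BJ)/def2-SVP in the gas phase, and a barrier is counted from the minimum at the reactant end of the path. The calculation gives a barrier of 12.9 kcal/mol in electronic energy above the minimum at the reactant end of the path at M06-2X/def2-TZVP//B3LYP-D3(BJ)/def2-SVP in the gas phase. The blind forecast of 28.0 kcal/mol for the barrier in electronic energy above the minimum at the reactant end of the path at M06-2X/def2-TZVP//B3LYP-D3(BJ)/def2-SVP in the gas phase came out 15.1 kcal/mol too high.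

B: And the energy of the step as a whole?

A: Across the step there is a -35.3 kcal/mol reaction energy in electronic energy between the minima at the two ends of the path at M06-2X/def2-TZVP//B3LYP-D3(BJ)/def2-SVP in the gas phase.

B: Now the carbon-nitrogen bonds, one at a time. Start with the methylene end.

A: The optimised path carries this bond from a C6-N7 distance of 1.50 Å at the reactant end of the path to a C6-N7 distance of 1.80 Å at the transition state. The forecast of 2.05 Å for C6-N7 came out 0.25 Å too long.

B: And the bond at the methyl-bearing carbon?

A: This one runs from a C9-N8 distance of 1.52 Å at the reactant end of the path to a C9-N8 distance of 1.90 Å at the transition state. The forecast of 2.25 Å for C9-N8 came out 0.35 Å too long. C9-N8 at the transition state, 1.90 Å, is longer than C6-N7, 1.80 Å.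

B: What do the bonding numbers say?

A: The charges are IAO charges and the bond orders are of Wiberg's kind, in the IAO basis, at B3LYP-D3(BJ)/def2-SVP. The two bonds that break show a bond order of 0.60 for C6-N7 at the transition state and a bond order of 0.55 for C9-N8. Along the carbon chain the calculation has a bond order of 1.28 for C6-C3, a bond order of 1.22 for C2-C9 and a bond order of 1.48 for C3-C2. The nitrogen pair has a bond order of 2.35 for N8-N7.

B: Do the nitrogens carry charge through this?

A: The calculation sets N8 with a charge of -0.11 e at the reactant end of the path beside N8 with a charge of -0.09 e at the transition state. The other nitrogen has N7 with a charge of -0.10 e at the reactant end of the path beside N7 with a charge of -0.07 e at the transition state.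

B: How far along is each breaking bond?

A: C6-N7 stands at 37% of its change in bond order, and C9-N8 stands at 41% of its change in bond order. C9-N8 and C6-N7 are about equally far along at the transition state. The calculation assigns a synchronicity of 0.94 at the transition state.

B: What shape has the path?

A: The path runs in one stage.

B: And where on it does the transition state stand?

A: The two breaking bonds have made 39% of their change in bond order on average at the transition state. The blind forecast that the transition state would be early holds: this is an early transition state.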